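`O=C(C(F)(F)F)/[C:4](=[CH:8]/[CH:7]=[CH2:6])[CH:3]=[CH2:1]>>O=C(C(F)(F)F)[C:4]1=[CH:3][CH2:1][CH2:6][CH:7]=[CH:8]1`

`N#Cc1cccc(/[C:4](=[CH:8]/[CH:7]=[CH2:6])[CH:3]=[CH2:1])c1>>N#Cc1cccc([C:4]2=[CH:3][CH2:1][CH2:6][CH:7]=[CH:8]2)c1`

Taken from left to right as drawn, the one reaction is a 6 pi electrocyclic ring closure and so is the other.

One swap separates the two: the group on C4 is trifluoroacetyl in the trifluoroacetyl member and 3-cyanophenyl in the 3-cyanophenyl member. The left-hand side of each is an open chain of six carbons in the order C1, C3, C4, C8, C7, C6, with three double bonds along it. The right-hand side of each is a cyclohexadiene, a six-membered ring carrying the group. The ring closes through one new bond, C6-C1, between the two methylene ends of the chain. C3-C1, C8-C4 and C6-C7 each drops to a single bond. C4-C3 and C7-C8 each rises to a double bond. On both sides the group stands directly on C4, an atom whose bonds change; C3 lies between C4 and C1, while C8 and C7 lie between C4 and C6. In the trifluoroacetyl member the carbonyl carbon of the group is bonded to C4, and that carbonyl carbon carries the trifluoromethyl group. In the 3-cyanophenyl member a benzene ring carbon is bonded to C4, and the cyano group stands meta to that bond.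

Neither the kind of energy nor the level changes: each number is an electronic reaction energy at B3LYP-D3(BJ)/def2-SVP; the same structures, those optimised in the gas phase, are used in both media; which member has the lower, that is the more negative, reaction energy is said only for differences above 1.0 kcal/mol; both reaction energies are defined alike: the difference between the reactant and the product, each at its lowest located minimum, with the left-hand side subtracted.

In the gas phase, -23.5 kcal/mol is computed as the reaction energy of the trifluoroacetyl member, -18.8 kcal/mol as that of the 3-cyanophenyl member; the difference comes to 4.7 kcal/mol, and the lower value belongs to the trifluoroacetyl member.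

In a conductor-like polarizable continuum model of acetonitrile the reaction energy of the trifluoroacetyl member is -22.8 kcal/mol and that of the 3-cyanophenyl member -18.2 kcal/mol; the two differ by 4.6 kcal/mol, with the trifluoroacetyl member the lower.

On paper, the 3-cyanophenyl member's reaction forwards and the trifluoroacetyl member's backwards add up to an exchange, whose energy is the 3-cyanophenyl member's reaction energy less the trifluoroacetyl member's.

As the medium changes, the trifluoroacetyl member's reaction energy shifts by +0.7 kcal/mol, the 3-cyanophenyl member's by +0.6 kcal/mol; with its sign, the difference is +4.7 kcal/mol before and +4.6 kcal/mol after the change, 0.1 kcal/mol apart.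

Within the class (108 counted pairs from 88 reactions), the median shift of a reaction energy is 0.4 kcal/mol in size, the median change of a difference 0.2 kcal/mol; eight in ten differences change by 0.6 kcal/mol or less; ranking is possible in the gas phase for 81 pairs: in the conductor-like model of acetonitrile the ranking comes out the same in 73, opposite in none, too close to call in 8; this pair was itself counted.

For one more pair from the class, the difference in the gas phase serves as the estimate in the conductor-like model of acetonitrile, to within 0.6 kcal/mol eight times out of ten; of the 81 ranked pairs the ranking survives in 73; for a single reaction energy the median shift is 0.4 kcal/mol, two times the difference's 0.2 kcal/mol or more; whether the continuum model is right in itself, these counts do not say.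

For this pair the rule is off by 0.1 kcal/mol, a miss within the 0.6 kcal/mol that covers eight pairs in ten; the trifluoroacetyl member stays the lower member, in the gas phase and in the conductor-like model of acetonitrile.

How often such an estimate holds was counted on some computed cases of the class; for further cases it may hold less often.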